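A: Start from the drawing, `N#[C:1][C:5](=[O:3])[CH2:7][C:8]#[CH:6]`. The carbonyl carbon C5 carries the oxygen O3, the cyano carbon C1 and the methylene C7. C7 is joined to C8, and C8 to the terminal alkyne carbon C6, which bears one hydrogen.

B: And the products?

A: `N#[C:1][CH:6]=[C:8]=[CH2:7]` and `[O+:3]#[C-:5]`. C5 leaves with O3 alone. So C5-C1 breaks and C5-C7 breaks, while C6-C1 forms. In the drawing C7-C8 rises to a double bond, C6-C8 drops to a double bond and C5-O3 rises to a triple bond.

B: Which atoms make the cycle at the saddle point?

A: C1, C5, C7, C8 and C6, a ring of five. O3 stands outside it, attached to C5.

B: What did the forecaster make of this from the structures alone?

A: The forecaster reasoned that both bonds to C5 must be weakened while the gain from the products would arrive only afterwards, so it expected a demanding climb. It thought the cyano group would ease the transfer by binding through C1 while still partly attached to C5. It also thought the exposed terminal carbon C6 should accept it readily.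

B: And the sequence?

A: The forecaster judged C5-C7 to be the weaker of the two bonds to C5 and expected it to lengthen before C5-C1. It pictured the carbonyl and cyano fragment sliding toward C6 with C1 still attached, and it thought that C1 would let go of C5 only afterwards. The saddle point was expected in the middle of the rearrangement. The forecaster thought the motion beyond it would differ from the motion leading to it, so it expected a path in two stages.

B: Then let us walk the path. Conventions, please.

A: On energies, unless something else is named, an energy here is an electronic energy at B3LYP-D3(BJ)/def2-SVP in the gas phase, and a barrier is counted from the minimum at the reactant end of the path. On bonding, by bond order is meant the Wiberg bond order in the IAO basis, by charge the IAO charge.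

B: Take a point on the way up. Where do the three sigma bonds around C1 and C5 stand?

A: In the calculation, at 25% of the stretch of the path in which the bonds change the electronic energy at B3LYP-D3(BJ)/def2-SVP in the gas phase is 32.8 kcal/mol above the minimum at the reactant end of the path, with C6-C1 at 1.78 Å (bond order 0.53), C5-C1 at 1.56 Å (0.87), C5-C7 at 1.63 Å (0.83).

B: Where is the top?

A: The transition state comes at 50% of the stretch of the path in which the bonds change. As to its position, the blind forecast that the transition state would be central holds: judged by how far the bond changes have come, the transition state is central.

B: How high is it?

A: The path's own summit gives a barrier of 39.8 kcal/mol in electronic energy above the minimum at the reactant end of the path at B3LYP-D3(BJ)/def2-SVP in the gas phase. A single point on the same geometry yields a barrier of 48.5 kcal/mol in electronic energy above the minimum at the reactant end of the path at ωB97M-V/def2-TZVP//B3LYP-D3(BJ)/def2-SVP in the gas phase.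

B: And the forecast height?

A: The blind forecast of 38.0 kcal/mol for the barrier in electronic energy above the minimum at the reactant end of the path at B3LYP-D3(BJ)/def2-SVP in the gas phase was 1.8 kcal/mol too low, which counts as a hit.

B: Now a point on the far side. I want to see what still ties C5 to its two carbon neighbours.

A: There, at 74% of the stretch of the path in which the bonds change the electronic energy at B3LYP-D3(BJ)/def2-SVP in the gas phase is 32.6 kcal/mol above the minimum at the reactant end of the path, with C6-C1 at 1.49 Å (bond order 1.00), C5-C1 at 1.97 Å (0.33), C5-C7 at 2.33 Å (0.14).

B: What can be said of the sequence of the new bond and the cyano carbon's old one?

A: Along the path C6-C1 changes before C5-C1. Likewise, along the path C5-C7 lags behind C6-C1.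

B: And between the two bonds that C5 gives up?

A: For that pair, the blind forecast that C5-C7 would change before C5-C1 along the path has the numbers leaning in its favour: they put C5-C7 ahead, though not by enough on every measure for a firm call.

B: That leaves the number of stages.

A: Concerning the shape of the path, the forecast that the path would run in two stages does not hold: along the path the bonds change in one stage.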